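In `FC(F)(F)[C:8](=[CH2:9])/[CH:1]=[CH:6]/CCC/[CH:5]=[CH:4]/C(F)(F)F>>FC(F)(F)[C:8]1=[CH:1][C@H:6]2CCC[C@H:5]2[C@H:4](C(F)(F)F)[CH2:9]1`, start with the bonds that have to be made and broken: C9-C4 and C6-C5 are made, no bond is broken outright, and C9-C8, C1-C6 and C4-C5 each drops to a single bond. The step drawn here, read from left to right, is an intramolecular Diels-Alder reaction.

What is the reactant? It is one open chain that holds two separate unsaturated parts. At one end stands the conjugated diene, the four carbons C9, C8, C1 and C6. C9 is a methylene end with two hydrogens, C8 bears a trifluoromethyl group, and C1 and C6 bear one hydrogen each. At the other end stands the alkene of C5 and C4. C5 bears one hydrogen, and C4 bears one hydrogen and the second trifluoromethyl group. What links the two parts? A tether of three methylene groups runs from C6 to C5, and none of its atoms takes part in a bond change. Both C1-C6 and C4-C5 are drawn trans: C8 and the tether stand across C1-C6, and the tether and the trifluoromethyl group stand across C4-C5.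

Which atoms meet? The methylene end C9 meets C4, and C6 meets C5. Between them, C8-C1, a single bond in the reactant, rises to a double bond.

What is new in the product? A six-membered ring of C9, C8, C1, C6, C5 and C4 has closed, with its one double bond at C8-C1. The new bond C6-C5 also closes a five-membered ring with the tether, so the two rings share that bond. C9 is now a ring methylene between C8 and C4, and C6, C5 and C4 are drawn as three stereocentres, with C4 bearing its trifluoromethyl group.

Both barriers are electronic energies in the gas phase, counted from the reactant at its lowest located minimum, on geometries from B3LYP-D3(BJ)/def2-SVP. From B3LYP/def2-SVP to B3LYP-D3(BJ)/def2-SVP this step's barrier goes from 25.0 kcal/mol to 19.0 kcal/mol: by -6.0 kcal/mol. Over 329 steps of the class, computed alike, that change has a median of -7.3 kcal/mol; its middle eight tenths run from -9.0 kcal/mol to -4.6 kcal/mol: this step lies inside that span. In eight of ten or more of these steps the class's median, added to the barrier at B3LYP/def2-SVP, gave the barrier at B3LYP-D3(BJ)/def2-SVP to within 2.7 kcal/mol: on a next step of the class computed alike allow for that much. For this step the sum is 17.7 kcal/mol and the barrier at B3LYP-D3(BJ)/def2-SVP 19.0 kcal/mol: 1.3 kcal/mol apart, within the allowance.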